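Two bonds have to be made in `CC(C)/[CH:9]=[S+:2]/[O-:5].CCCC[C:7]#[CH:1]>>CCCC[C:7]1=[CH:1][O:5][S:2][C@H:9]1C(C)C`: C9-C7 and O5-C1. The step drawn here, read from left to right, is a 1,3-dipolar cycloaddition of a sulfine (a thiocarbonyl oxide) to an alkyne.

What is there to break? No connection between atoms is lost outright. C9-S2 drops to a single bond from the double bond drawn in the sulfine. C7-C1 is drawn triple in the alkyne and double in the product. S2-O5 is drawn single on both sides; what differs there is the formal charges, plus on S2 and minus on O5 in the sulfine, and none in the product.

What does the sulfine bring to the reaction? C9 carries an isopropyl group and one hydrogen beside its double bond to S2. S2 is bonded to C9 and O5 and to nothing else, and O5 is terminal, bonded to S2 alone.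

What does the alkyne bring? It is a terminal alkyne: C1 bears one hydrogen, and C7 bears a straight butyl chain.

Which end meets which? As drawn, C9 joins C7, the carbon with the butyl chain, and O5 joins C1, the carbon with the hydrogen. At the saddle point the reacting atoms form a ring of five atoms.

What is new in the product? It is a neutral five-membered ring of C7, C1, O5, S2 and C9. C9 is now a stereocentre of drawn configuration, bearing the isopropyl group, its hydrogen, S2 and C7. C1 keeps its hydrogen and now bears O5, and C7 keeps its butyl chain and now bears C9.

On geometries from B3LYP-D3(BJ)/def2-SVP throughout: electronic energies in the gas phase, with barriers from the separated molecules. From B3LYP-D3(BJ)/def2-SVP to B3LYP-D3(BJ)/def2-TZVP this step's barrier goes from 12.7 kcal/mol to 21.1 kcal/mol: by +8.4 kcal/mol. The class's own record, 511 steps computed alike: a median move of +8.2 kcal/mol, eight of ten from +6.9 kcal/mol to +9.8 kcal/mol: this step lies inside that span. For a next step of this class computed alike: add the class's median to the barrier at B3LYP-D3(BJ)/def2-SVP and allow for 1.6 kcal/mol: so near the sum came to the barrier at B3LYP-D3(BJ)/def2-TZVP in eight of ten or more of these steps. For this step the sum is 20.9 kcal/mol and the barrier at B3LYP-D3(BJ)/def2-TZVP 21.1 kcal/mol: 0.2 kcal/mol apart, within the allowance.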